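The diene `[CH2:4]=[CH:1]/[CH:7]=[CH:6]/F` carries a fluorine on C6, one of its two ends; the other end, C4, is a plain methylene carbon. In the partner `[CH2:5]=[C:2](Br)C=O` the double bond C5-C2 has an unsubstituted methylene end at C5, while C2 bears both a bromine and the aldehyde group.

Which bonds must change? C4-C5 forms and C6-C2 forms. C4-C1, C7-C6 and C5-C2 each drop to a single bond, and C1-C7 rises to a double bond. The product `O=C[C@]1(Br)CCC=C[C@H]1F` is a cyclohexene in which the carbon with fluorine stands next to the carbon with bromine and the aldehyde group.

How high would one set the climb from the structures alone? The forecaster reasoned that the aldehyde group pulls electron density out of the alkene and that the bromine polarizes it further. It thought that the fluorine gives only weakly through its lone pairs. The forecaster judged that the exo arrangement should cost something against the best path, and it guessed a barrier on that footing.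

What of the energy released? The forecaster argued that trading two pi bonds for two sigma bonds should release much energy. It expected the new quaternary carbon and the lost conjugation to take some of this gain back.

Any number now needs its convention: barriers are counted from the separated molecules; unless something else is named they are given in electronic energy, in the gas phase, at ωB97M-V/def2-TZVP//B3LYP-D3(BJ)/def2-SVP. For the exo saddle point, whose aldehyde group is s-cis to the C5-C2 double bond and whose reacting atoms form a ring of six, the calculation finds a barrier of 16.1 kcal/mol in electronic energy above the separated molecules at ωB97M-V/def2-TZVP//B3LYP-D3(BJ)/def2-SVP in the gas phase. On this height, the blind forecast of 21.0 kcal/mol for the barrier in electronic energy above the separated molecules at ωB97M-V/def2-TZVP//B3LYP-D3(BJ)/def2-SVP in the gas phase lies 4.9 kcal/mol over the calculated value. The blind forecast of -38.0 kcal/mol for the reaction energy in electronic energy between the separate, relaxed molecules of the two sides at ωB97M-V/def2-TZVP//B3LYP-D3(BJ)/def2-SVP in the gas phase lies 9.6 kcal/mol over the calculated value.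

What is the next kind of energy? Zero-point energy is the vibrational energy that a molecule keeps even in its lowest vibrational state. With it included, the same saddle point has a barrier of 17.9 kcal/mol in electronic energy with zero-point energy above the separated molecules at ωB97M-V/def2-TZVP//B3LYP-D3(BJ)/def2-SVP in the gas phase.

And with thermal terms? For the enthalpy, going from electronic energy to enthalpy at B3LYP-D3(BJ)/def2-SVP in the gas phase raises the barrier, counted from the separated molecules, by 1.2 kcal/mol.

Then the free energy: going from electronic energy to free energy (harmonic, 1 atm) at B3LYP-D3(BJ)/def2-SVP in the gas phase raises the barrier, counted from the separated molecules, by 14.5 kcal/mol. The result is a barrier of 30.6 kcal/mol in free energy (harmonic, 1 atm) above the separated molecules at ωB97M-V/def2-TZVP//B3LYP-D3(BJ)/def2-SVP in the gas phase.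

What does the treatment of the low modes do to it? Handled after Grimme, they lead to a barrier of 31.4 kcal/mol in free energy (low modes after Grimme, 1 atm) above the separated molecules at ωB97M-V/def2-TZVP//B3LYP-D3(BJ)/def2-SVP in the gas phase.

There remains the standard state. With the harmonic treatment kept, the computed value is a barrier of 28.7 kcal/mol in free energy (harmonic, 1 M) above the separated molecules at ωB97M-V/def2-TZVP//B3LYP-D3(BJ)/def2-SVP in the gas phase.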